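`C[C@H]1c2ccccc2CCN1C(=O)[C@H:6](C)[N:7]1[CH2:1][CH2:2][N:4](S(=O)(=O)c2ccc(C(C)(C)C)cc2)[CH2:3][CH2:5]1`

The part that moves is the saturated ring C5-C3-N4-C2-C1-N7, closed by the bond from N7 back to C5.

`C[C@H]1c2ccccc2CCN1C(=O)[C@H:6](C)[N:7]1[CH2:1][CH2:2][N:4](S(=O)(=O)c2ccc(C(C)(C)C)cc2)[CH2:3][CH2:5]1`

No bond forms or breaks: this is a piperazine ring leaving its chair. N4 carries a sulfonyl group whose sulfur holds a phenyl ring with a para tert-butyl group, and N7 carries C6, which holds a methyl and an amide carbonyl leading into the tetrahydroisoquinoline nitrogen. The source is the neural network potential OrbMol v2.

Before seeing any numbers, the forecaster started from the cyclohexane-type path, where leaving the chair means passing a half-chair-like geometry with one stretch of ring torsions nearly eclipsed, and it took that passage as the main cost. It then reasoned that N4, flattened by the sulfonyl group with its lone pair pulled toward sulfur, offers little resistance to twisting and trims the barrier against a plain ring. At N7 it saw a cheap adjustment of the pyramid, with C6 staying pseudo-equatorial as long as it can. Rotation about the N7-C6 bond, it figured, relieves any gauche contacts between the methyl and the hydrogens on C1 and C5. For the end form it pictured a twist-boat instead of a true boat, with flagpole and eclipsing strain relaxed by twisting. It also allowed that gas-phase dispersion between the folded aryl sulfonyl and the amide portion might trim the end energy a little.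

Now the calculation, starting with where things sit. C6 on N7 is equatorial in the starting chair. From the chair the ring goes over to a boat-like form. Study note: track each ring nitrogen by its own angles, then the ring as a whole. The angle sum at N4 reads 360° at the top, against about 350° in the chair and about 350° in the boat-like form. The sum of the three bond angles at N7 goes from about 340° in the chair to 339° at the top and to about 345° in the boat-like form. The total pucker of the ring reads 0.60 Å at the top, against 0.58 Å in the chair and 0.74 Å in the boat-like form. Next come the energies, where the forecast gets scored. Numbers mean electronic energy, gas phase, with barriers from the starting form. The path crosses a saddle point 12.3 kcal/mol above the start. Only one starting conformer was followed. On the barrier the forecaster said 9.5 kcal/mol, which is 2.8 kcal/mol too low. Now the end of the path, scored the same way. Counted from the start, the final form is 7.5 kcal/mol higher. On end minus start the forecaster said 5.5 kcal/mol, which is 2.0 kcal/mol too low. The step stops short of the other chair, which was not computed. The boat-like form faces a return barrier of 4.8 kcal/mol. The potential learned from ωB97M-V/def2-TZVPD.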